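Let's begin with the drawing, and read it slowly: `FC(F)[C:3]#[N+:5][S-:8].CN(c1ccccc1)[C:1]#[N:2]>>CN(c1ccccc1)[c:1]1[s:8][n:5][c:3](C(F)F)[n:2]1`. Take the left-hand molecule. C3 carries a difluoromethyl group and is triple-bonded to N5. N5 in turn carries S8, with a formal plus charge on N5 and a formal minus charge on S8. Now the right-hand molecule. C1 is the cyano carbon and N2 is its terminal nitrogen. Next to C1 sits a nitrogen that holds a methyl group and a phenyl ring.

Which bonds must form? C3-N2 forms, and S8-C1 forms. Walk round the new ring and you pass C1, S8, N5, C3 and N2, then return to C1. The product holds a five-membered ring.

The step drawn here, read from left to right, is a 1,3-dipolar cycloaddition of a nitrile sulfide to a nitrile.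

So, how high is the pass between these two molecules? And when you say "the barrier", which number do you mean? One saddle point can carry several, all of them correct, so you need to agree on a convention. Here it is: what follows is electronic energy at ωB97M-V/def2-TZVP on geometries from B3LYP-D3(BJ)/def2-SVP in the gas phase wherever nothing else is named, with each barrier counted from the separated molecules. For this saddle point the calculation gives a barrier of 6.4 kcal/mol in electronic energy above the separated molecules at ωB97M-V/def2-TZVP//B3LYP-D3(BJ)/def2-SVP in the gas phase.

Now walk through the kinds of energy, one at a time. What comes with zero-point energy? You get a barrier of 7.1 kcal/mol in electronic energy with zero-point energy above the separated molecules at ωB97M-V/def2-TZVP//B3LYP-D3(BJ)/def2-SVP in the gas phase.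

What about enthalpy? The enthalpy of activation is the heat content of the saddle point minus that of the separated molecules, at constant pressure, with zero-point and thermal energy counted in. For this step you have a barrier of 6.9 kcal/mol in enthalpy above the separated molecules at ωB97M-V/def2-TZVP//B3LYP-D3(BJ)/def2-SVP in the gas phase. Compare the two kinds directly: going from electronic energy to enthalpy at B3LYP-D3(BJ)/def2-SVP in the gas phase moves the barrier, counted from the separated molecules, by 0.5 kcal/mol, which counts as about the same.

Then comes free energy. In the plain harmonic treatment the saddle point stands at a barrier of 18.3 kcal/mol in free energy (harmonic, 1 atm) above the separated molecules at ωB97M-V/def2-TZVP//B3LYP-D3(BJ)/def2-SVP in the gas phase. Seen as a shift, going from electronic energy to free energy (harmonic, 1 atm) at B3LYP-D3(BJ)/def2-SVP in the gas phase raises the barrier, counted from the separated molecules, by 11.9 kcal/mol.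

Does the standard state matter? Keep the harmonic treatment, change the standard state, and you read a barrier of 16.4 kcal/mol in free energy (harmonic, 1 M) above the separated molecules at ωB97M-V/def2-TZVP//B3LYP-D3(BJ)/def2-SVP in the gas phase.

And the low modes? Go back to the earlier standard state, treat those modes after Grimme, and you have a barrier of 20.2 kcal/mol in free energy (low modes after Grimme, 1 atm) above the separated molecules at ωB97M-V/def2-TZVP//B3LYP-D3(BJ)/def2-SVP in the gas phase. Change the standard state once more and you arrive at a barrier of 18.3 kcal/mol in free energy (low modes after Grimme, 1 M) above the separated molecules at ωB97M-V/def2-TZVP//B3LYP-D3(BJ)/def2-SVP in the gas phase.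

Where does the step lead?

The calculation finds a reaction energy of -59.7 kcal/mol in electronic energy between the minima at the two ends of the path at ωB97M-V/def2-TZVP//B3LYP-D3(BJ)/def2-SVP in the gas phase.

The step shows a reaction energy of -50.9 kcal/mol in electronic energy between the minima at the two ends of the path at B3LYP-D3(BJ)/def2-SVP in the gas phase.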